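How high is the barrier of this step, if one saddle point can be quoted as several different numbers?

Let us start from the drawing: `C=C/[CH:3]=[N+:7](/C)[O-:2].c1cncc(C[C:1]#[CH:9])c1>>C=C[C@@H:3]1[N:7](C)[O:2][CH:9]=[C:1]1Cc1cccnc1`. C3 carries a vinyl group and is double-bonded to N7, and N7 carries a methyl group and O2 with its negative charge. C1 is the inner carbon of the triple bond and bears a methylene group leading to a pyridine ring, while C9 is the terminal alkyne carbon. The step drawn here, read from left to right, is a 1,3-dipolar cycloaddition of a nitrone to an alkyne. Two bonds form, C3-C1 and O2-C9, and C3-N7 drops to a single bond, while C1-C9 drops from a triple to a double bond.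

What might one say before any calculation? The forecaster judged both partners to be unactivated. It expected a moderate frontier orbital gap. The forecaster thought the vinyl group on C3 would raise the barrier slightly by delocalizing that carbon end. For the overall step, the forecaster reasoned that two new sigma bonds replacing pi bonds would make the reaction strongly exothermic. It expected the lost vinyl conjugation and the weak nitrogen-oxygen bond to cost some of that.

To put a number on the climb, we first need a convention: the setting, unless another is named: electronic energy, ωB97M-V/def2-TZVP//B3LYP-D3(BJ)/def2-SVP, the gas phase, with a barrier measured from the separated molecules. In the calculation, the climb comes to a 13.4 kcal/mol barrier above the separated molecules, in electronic energy at ωB97M-V/def2-TZVP//B3LYP-D3(BJ)/def2-SVP in the gas phase. The blind forecast of 18.0 kcal/mol for the barrier in electronic energy above the separated molecules at ωB97M-V/def2-TZVP//B3LYP-D3(BJ)/def2-SVP in the gas phase came out 4.6 kcal/mol too high.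

Now let us walk through the kinds of energy. Next on the ladder comes a 14.6 kcal/mol barrier above the separated molecules, in electronic energy with zero-point energy at ωB97M-V/def2-TZVP//B3LYP-D3(BJ)/def2-SVP in the gas phase. The enthalpy of activation is the enthalpy of the saddle point minus that of the separated molecules, with zero-point and thermal terms on top of the electronic energy. That step of the ladder shows a 14.0 kcal/mol barrier above the separated molecules, in enthalpy at ωB97M-V/def2-TZVP//B3LYP-D3(BJ)/def2-SVP in the gas phase. Then comes a 27.8 kcal/mol barrier above the separated molecules, in free energy (harmonic, 1 atm) at ωB97M-V/def2-TZVP//B3LYP-D3(BJ)/def2-SVP in the gas phase. A different treatment of the low modes gives a 28.7 kcal/mol barrier above the separated molecules, in free energy (low modes after Grimme, 1 atm) at ωB97M-V/def2-TZVP//B3LYP-D3(BJ)/def2-SVP in the gas phase. Moving to the other standard state gives a 26.0 kcal/mol barrier above the separated molecules, in free energy (harmonic, 1 M) at ωB97M-V/def2-TZVP//B3LYP-D3(BJ)/def2-SVP in the gas phase and a 26.8 kcal/mol barrier above the separated molecules, in free energy (low modes after Grimme, 1 M) at ωB97M-V/def2-TZVP//B3LYP-D3(BJ)/def2-SVP in the gas phase.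

The method can be varied as well. Level after level on the same structures (the saddle point and the minima on both sides, from B3LYP-D3(BJ)/def2-SVP), the barrier in electronic energy above the separated molecules in the gas phase reads 9.3 kcal/mol at B3LYP-D3(BJ)/def2-SVP, 10.2 kcal/mol at M06-2X/6-31G(d), 15.3 kcal/mol at M06-2X/def2-TZVP, 16.1 kcal/mol at ωB97X-D/def2-TZVP and 13.4 kcal/mol at ωB97M-V/def2-TZVP. Taken one at a time, with B3LYP-D3(BJ)/def2-SVP as the reference, M06-2X/6-31G(d)//B3LYP-D3(BJ)/def2-SVP moves the barrier, counted from the separated molecules, by no more than 0.9 kcal/mol, in electronic energy in the gas phase: the two values count as about the same. Next, with B3LYP-D3(BJ)/def2-SVP as the reference, M06-2X/def2-TZVP//B3LYP-D3(BJ)/def2-SVP gives a barrier, counted from the separated molecules, that is 6.0 kcal/mol higher, in electronic energy in the gas phase. Likewise, with B3LYP-D3(BJ)/def2-SVP as the reference, ωB97X-D/def2-TZVP//B3LYP-D3(BJ)/def2-SVP gives a barrier, counted from the separated molecules, that is 6.8 kcal/mol higher, in electronic energy in the gas phase.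

Solvent comes last, and in the first case at B3LYP-D3(BJ)/def2-SVP, in electronic energy, a conductor-like polarizable continuum model of acetonitrile in place of the gas phase raises the barrier, counted from the separated molecules, by 4.3 kcal/mol. Alongside it, at B3LYP-D3(BJ)/def2-SVP, in electronic energy, the SMD (solvation model based on density) continuum model of acetonitrile in place of the gas phase raises the barrier, counted from the separated molecules, by 4.2 kcal/mol. For the other solvent, at B3LYP-D3(BJ)/def2-SVP, in electronic energy, a conductor-like polarizable continuum model of toluene in place of the gas phase raises the barrier, counted from the separated molecules, by 2.3 kcal/mol. In the same way, at B3LYP-D3(BJ)/def2-SVP, in electronic energy, the SMD (solvation model based on density) continuum model of toluene in place of the gas phase raises the barrier, counted from the separated molecules, by 2.9 kcal/mol.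

Finally, let us see where the step leads. The path shows a -38.1 kcal/mol reaction energy between the minima at the two ends of the path, in electronic energy at ωB97M-V/def2-TZVP//B3LYP-D3(BJ)/def2-SVP in the gas phase. The same minima show a -33.8 kcal/mol reaction energy between the minima at the two ends of the path, in electronic energy at B3LYP-D3(BJ)/def2-SVP in the gas phase. The two sides show a -46.3 kcal/mol reaction energy between the separate, relaxed molecules of the two sides, in electronic energy at ωB97M-V/def2-TZVP//B3LYP-D3(BJ)/def2-SVP in the gas phase. The blind forecast of -38.0 kcal/mol for the reaction energy in electronic energy between the separate, relaxed molecules of the two sides at ωB97M-V/def2-TZVP//B3LYP-D3(BJ)/def2-SVP in the gas phase came out 8.3 kcal/mol too high.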